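`[O:4]=[CH:7][NH2:9].C#[C:8][CH:10](C=C)[NH2:2]`

C7-C8, O4-H2, C8-C10 and H2-N2 are the bonds to make and break in `[O:4]=[CH:7][NH2:9].C#[C:8][CH:10](C=C)[NH2:2]>>[H]/[N:2]=[CH:10]/C=C.C#[C:8][CH:7]([OH:4])[NH2:9]`. The bonds that change in this step: a carbon-carbon bond forms, a hydrogen-oxygen bond forms, a carbon-carbon bond breaks, a hydrogen-nitrogen bond breaks, a carbon-nitrogen single bond becomes a double bond and a carbon-oxygen double bond becomes a single bond; the members of its class, steps that start from two molecules, drawn from a public data set and recomputed here, share this pattern. The sorting looks at the changing bonds and at which of them share an atom, at nothing beyond in the molecules; the members hold up to 10 non-hydrogen atoms.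

What are the two molecules? `[NH2:9][CH:7]=[O:4]` is formamide: C7 carries one hydrogen, a double bond to O4 and the amino group of N9. Its partner `C#[C:8][CH:10]([NH2:2])C=C` is an open chain of five carbons with an amine at the centre. There C10 carries one hydrogen, a vinyl group, the alkyne through C8, and the amino nitrogen N2, and H2 is one of the two hydrogens on N2. C8 is the inner carbon of the alkyne.

Which atoms change partners? The alkynyl group passes from C10 to C7 through its carbon C8: C8-C10 breaks and C7-C8 forms. H2 passes from N2 to O4: H2-N2 breaks and O4-H2 forms. C10-N2 rises to a double bond, and C7-O4 drops to a single bond.

What shape do the reacting atoms take at the saddle point? Six of the seven named atoms form a ring there, with N9 outside it.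

What comes out? One product is the imine `[H]/[N:2]=[CH:10]/C=C`, with its new double bond between N2 and C10. The other is `C#[C:8][CH:7]([NH2:9])[OH:4]`, whose C7 now bears the alkynyl group and whose O4 is a hydroxyl oxygen carrying the former H2.

B3LYP-D3(BJ)/def2-SVP for energies, geometries and harmonic frequencies alike, ideal gases at 298.15 K and 1 atm each; in this class two molecules meet at the saddle point, and barriers count from the separated molecules. A Gibbs free energy of activation adds to the electronic barrier the changes in zero-point energy, thermal enthalpy and, times minus the temperature, entropy. This step's barrier: 53.4 kcal/mol in electronic energy, 64.0 kcal/mol in free energy; the correction is +10.6 kcal/mol. Two molecules become one unit at the saddle point, so free motion turns into vibration: the entropy term alone comes to +12.0 kcal/mol.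

92 steps of the class are counted: their median correction is +11.3 kcal/mol, and four of five run from +9.6 kcal/mol to +12.6 kcal/mol; this step's correction lies inside that range. To estimate a further step of this class, add 11.3 kcal/mol to its electronic barrier and expect to be within 1.7 kcal/mol, as for at least four in five counted steps. The rule's answer for this step is 64.7 kcal/mol, the calculated barrier 64.0 kcal/mol; they part by 0.7 kcal/mol: inside the margin. B3LYP-D3(BJ)/def2-SVP puts this step's electronic barrier too low: on the same geometries ωB97M-V/def2-TZVP gives 62.1 kcal/mol.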